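`[H]/[N:1]=[C:8](/C)[CH:4](C)[O:6][CH3:7]`

Notes to self on the bonds that have to be made and broken. N1-H7 forms. C7-H7 breaks and C4-O6 breaks. That is one new bond against two broken ones, and the remaining changes are changes of bond order. Reading the drawn structures: C7-O6 rises to a double bond, C4-C8 rises to a double bond, and C8-N1 drops to a single bond.

The starting material is `[H]/N=C(/C)C(C)OC`, with labels `[H]/[N:1]=[C:8](/C)[CH:4](C)[O:6][CH3:7]`. It carries an imine nitrogen N1 on C8, and next to C8 sits C4, which bears the methoxy oxygen O6. H7 is one of the hydrogens on the methoxy carbon C7. The products are the enamine `C/[CH:4]=[C:8](\C)[NH2:1]` and formaldehyde `[CH2:7]=[O:6]`. Following the atoms round, N1, C8, C4, O6, C7 and H7 are the ones that react, and at the saddle point these reacting atoms form a ring of six atoms.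

All structures, the saddle point and the minima on both sides of it, were optimised at B3LYP-D3(BJ)/def2-SVP in the gas phase. The other levels are single points on those same structures.

Questions to keep open while reading on. How high is the barrier at the level of the geometries? What does the reaction energy come to there? How does each number look once the level is changed?

Convention for everything below: energies are given in electronic energy at B3LYP-D3(BJ)/def2-SVP in the gas phase, unless something else is named, and a barrier is counted from the minimum at the reactant end of the path.

For the climb to the saddle point the calculation finds a barrier in electronic energy above the minimum at the reactant end of the path at B3LYP-D3(BJ)/def2-SVP in the gas phase that comes to 49.2 kcal/mol. The products' end of the path comes with a reaction energy of 10.0 kcal/mol in electronic energy between the minima at the two ends of the path at B3LYP-D3(BJ)/def2-SVP in the gas phase.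

Next level by name, the one lacking the dispersion term. Here the computed values are a barrier in electronic energy above the minimum at the reactant end of the path at B3LYP/def2-SVP//B3LYP-D3(BJ)/def2-SVP in the gas phase that comes to 50.0 kcal/mol and a reaction energy of 9.1 kcal/mol in electronic energy between the minima at the two ends of the path at B3LYP/def2-SVP//B3LYP-D3(BJ)/def2-SVP in the gas phase. As for the shift, set against B3LYP-D3(BJ)/def2-SVP, B3LYP/def2-SVP//B3LYP-D3(BJ)/def2-SVP moves the barrier, counted from the minimum at the reactant end of the path, by 0.8 kcal/mol, which counts as about the same, both in electronic energy in the gas phase.

Then the remaining level, which differs in both functional and basis set. The single points yield a barrier in electronic energy above the minimum at the reactant end of the path at ωB97M-V/def2-TZVP//B3LYP-D3(BJ)/def2-SVP in the gas phase that comes to 57.9 kcal/mol, along with a reaction energy of 12.2 kcal/mol in electronic energy between the minima at the two ends of the path at ωB97M-V/def2-TZVP//B3LYP-D3(BJ)/def2-SVP in the gas phase. For the shift here, set against B3LYP-D3(BJ)/def2-SVP, ωB97M-V/def2-TZVP//B3LYP-D3(BJ)/def2-SVP raises the barrier, counted from the minimum at the reactant end of the path, by 8.7 kcal/mol, both in electronic energy in the gas phase.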